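The bonds to make and to break can be read from the drawn reaction `c1ccc([C:13]2=[CH:5][CH2:7][CH2:12][CH:6]=[CH:9]2)nc1.Cl[C:8]#[CH:3]>>c1ccc(-[c:13]2[cH:9][cH:6][cH:12][cH:7][cH:5]2)nc1.Cl[CH:8]=[CH2:3]`: H7-C3 and H12-C8 form, H7-C7 and C12-H12 break. The step drawn here, read from left to right, is a transfer of two hydrogens from a cyclohexadiene to an alkyne, drawn as one step. The cyclohexadiene is a six-membered carbon ring running C13, C5, C7, C12, C6, C9 and back to C13. Its two drawn double bonds are C13-C5 and C6-C9, joined through the single bond C9-C13. C13 carries a pyridine ring, attached at the pyridine carbon next to nitrogen, while C5, C6 and C9 carry one hydrogen each. C7 and C12 are neighbouring ring methylene carbons with two hydrogens each: H7 is one of the pair on C7, and H12 is one of the pair on C12. The alkyne is chloroethyne, in which C8 bears the chlorine, C3 bears one hydrogen, and C3-C8 is the triple bond. On the product side stand two molecules. One is chloroethene: C3-C8 is now a double bond, C3 carries two hydrogens, the former H7 among them, and C8 carries the chlorine and the former H12. The other is phenylpyridine: C7 and C12 each carry one hydrogen, and the six ring carbons form a benzene ring whose six ring bonds are drawn alike. This benzene ring is the phenyl group, bound through C13 to the pyridine ring. The two levels differ in how the energy is computed, not in the structures: the geometries are those of B3LYP-D3(BJ)/def2-SVP; the comparison is of electronic energies in the gas phase; each reaction energy is taken between the separate, relaxed molecules of the two sides. At B3LYP-D3(BJ)/def2-SVP this step's reaction energy is -61.2 kcal/mol; at B3LYP-D3(BJ)/def2-TZVP it is -60.2 kcal/mol: a shift of +1.0 kcal/mol. Within the class, over 46 counted steps, the median shift is +0.9 kcal/mol, with eight of ten between +0.6 kcal/mol and +1.4 kcal/mol; not among those counted, this step lies inside that span. As to a further step of the class, its reaction energy at B3LYP-D3(BJ)/def2-SVP plus 0.9 kcal/mol stands for the one at B3LYP-D3(BJ)/def2-TZVP, with a margin of 0.5 kcal/mol (how far that span reaches from its median); what the margin covers is the shift's spread among the counted steps, not the error of either level; a margin of more than half the median (0.5 kcal/mol on 0.9 kcal/mol) leaves the sign of the shift settled in eight cases of ten and its size open between +0.6 kcal/mol and +1.4 kcal/mol: what carries over is which way, not how far. On this step: -61.2 kcal/mol plus 0.9 kcal/mol gives -60.3 kcal/mol; the value computed at B3LYP-D3(BJ)/def2-TZVP is -60.2 kcal/mol; the two values lie 0.1 kcal/mol apart, inside the margin; taken over unchanged, the value at B3LYP-D3(BJ)/def2-SVP would lie 1.0 kcal/mol from the one at B3LYP-D3(BJ)/def2-TZVP.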